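On seeing the structures, the forecaster thought of a group transfer in which a saturated carbon-hydrogen bond adds across a charged cumulated fragment. The reactants are `C[CH:1](C)C` and `C=[C:9]=[N+:4](C)[O-:3]`, and the product is `C=[C:9]([N:4](C)[OH:3])[C:1](C)(C)C`. In the alkane C1 carries three methyl groups and the hydrogen H1. In the other reactant C9 stands between a methylene group and the formally positive N4, which carries a methyl group and the formally negative O3. Between reactants and product, C1-H1 breaks, O3-H1 forms and C1-C9 forms. The reacting atoms C1, H1, O3, N4 and C9 make up a ring of five atoms at the transition state.

The forecaster reasoned that the alkane would offer no pi electrons, so that breaking the tertiary carbon-hydrogen bond should be paid for with scant compensation until the carbon-carbon bond had grown. It reasoned that the three methyl groups would make the hydrogen somewhat hydridic and the carbon slightly cationic, which it mistakenly thought should help the oxygen to take the hydrogen up; a negatively charged oxygen takes up a protic hydrogen more readily than a hydridic one. The forecaster judged the oxygen a good acceptor for the hydrogen because of its formal negative charge. The hydrogen was therefore expected to sit roughly between C1 and O3 at the saddle point, and the carbon-carbon distance was expected to remain long there. The forecaster concluded that a transition state with both new bonds partly made should count as central. The forecaster argued that a barrier usual for inserting an unactivated carbon-hydrogen bond into a dipolar cumulene through a five-membered arrangement should apply.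

The geometry comes next. The calculation gives a saddle point with C1-C9 at 2.45 Å and O3-H1 at 1.19 Å and C1-H1 at 1.46 Å at the transition state. For what follows, by bond order is meant the Wiberg bond order in the IAO basis, by charge the IAO charge, at B3LYP-D3(BJ)/def2-SVP on the data set's geometries. On the two bonds to the hydrogen: C1-H1 stands at 60% of its change in bond order at the transition state, and O3-H1 stands at 56% of its change in bond order. On the carbon-carbon bond: C1-C9 stands at 33% of its change in bond order. The calculation further gives N4-C9 with a bond order of 1.39. The charges at the ring atoms include -0.45 e on O3 and 0.24 e on H1. Over all three bonds, on average the three forming and breaking bonds stand at 50% of their change in bond order, and the calculation assigns a synchronicity of 0.83 at the transition state.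

The question of height needs a convention: the level is B3LYP-D3/TZVP in the gas phase and the energies are given in electronic energy, unless something else is named; a barrier is counted from the separate reactants, each as the data set optimised it on its own. The energies are the RGD1 data set's own, at B3LYP-D3/TZVP; the set assigned the saddle point to this reaction with a trained classifier and reports no path followed from it at a DFT level; bond orders and charges are ours, at B3LYP-D3(BJ)/def2-SVP on the data set's geometries. The calculation gives a 37.6 kcal/mol barrier in electronic energy at B3LYP-D3/TZVP in the gas phase (above the separate reactants, each as the data set optimised it on its own). For the balance of the two sides it gives a reaction energy of -36.1 kcal/mol in electronic energy at B3LYP-D3/TZVP in the gas phase (between the molecules of the two sides, each as the data set optimised it on its own). For the way back it gives a 73.7 kcal/mol reverse barrier in electronic energy at B3LYP-D3/TZVP in the gas phase (above the product as the data set optimised it on its own).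

The verdicts can now be set down one by one. On the barrier: the blind forecast of 36.0 kcal/mol for the barrier in electronic energy at B3LYP-D3/TZVP in the gas phase (above the separate reactants, each as the data set optimised it on its own) lies 1.6 kcal/mol under the calculated value and counts as a hit. On the position of the saddle point: the blind forecast that the transition state would be central holds: the saddle point is central. On the carbon-carbon distance: the blind forecast of 2.25 Å for C1-C9 at the transition state is 0.20 Å shorter than the calculated value. On the oxygen-hydrogen distance: the forecast of 1.25 Å for O3-H1 is 0.06 Å longer than the calculated value and counts as a hit.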